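Question: for the step `C[C:8](C)=[S+:3][O-:1].COC[C:2](C(=O)OC)=[CH2:4]>>COC[C@@:2]1(C(=O)OC)[O:1][S:3][C:8](C)(C)[CH2:4]1`, which bonds change between the labelled atoms, and where does the shift of its barrier stand within its class?

The first reactant `C[C:8](C)=[S+:3][O-:1]` has two methyl groups on C8, which is doubly bonded to S3; S3 carries O1, with a formal positive charge on S3 and a formal negative charge on O1. The second reactant `COC[C:2](C(=O)OC)=[CH2:4]` is an alkene: C2 carries a methoxymethyl group and a methoxycarbonyl group, and C4 is the methylene end, doubly bonded to C2. The step drawn here, read from left to right, is a 1,3-dipolar cycloaddition of a sulfine (a thiocarbonyl oxide) to an alkene.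

Two bonds form: C8-C4 joins the dimethyl-bearing carbon of the sulfine to the methylene end of the alkene, and O1-C2 joins the oxygen of the sulfine to the substituted alkene carbon. C8-S3 drops to a single bond, and C4-C2 drops to a single bond. The drawn product `COC[C@@:2]1(C(=O)OC)[O:1][S:3][C:8](C)(C)[CH2:4]1` bears no formal charges, and O1, S3, C8, C4 and C2 are joined in one ring. In it, C2 bears O1, C4, the methoxymethyl group and the methoxycarbonyl group, and is drawn as a defined stereocentre, while C8 bears S3, C4 and the two methyl groups.

Every barrier is taken from the separated molecules; the geometries are those optimised in the gas phase, and a solvent model enters by single-point energies on them; one level serves throughout, B3LYP-D3(BJ)/def2-SVP, and the energies are electronic. This step's barrier stands at 5.1 kcal/mol in the gas phase and at 6.3 kcal/mol in a conductor-like polarizable continuum model of toluene: a change of +1.2 kcal/mol. Taking the 492 counted steps of the class together, eight of ten shifts lie from +0.7 kcal/mol to +1.9 kcal/mol, around a median of +1.3 kcal/mol; this step, itself counted, lies within that span. As for a further step of this class, the class's rule gives that step's barrier in the conductor-like model of toluene as the one in the gas phase plus 1.3 kcal/mol, in most cases within 0.6 kcal/mol (so far does the span reach from its median); such a margin leaves the continuum model's own error aside. Taking this step as the case, 5.1 kcal/mol plus 1.3 kcal/mol is 6.4 kcal/mol; computed in the conductor-like model of toluene, the barrier is 6.3 kcal/mol, so that 0.1 kcal/mol lies between the two, inside the margin; with nothing added the gap would be 1.2 kcal/mol.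

How often such an estimate holds was counted on some computed cases of the class; for further cases it may hold less often.

The def2-SVP basis is too small for the bonds of oxidised sulfur. This step's gas-phase barrier is better taken from ωB97M-V/def2-TZVP, which on the same geometries gives 16.8 kcal/mol.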